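How far apart do the two reaction energies of this step lie, and what margin do I keep on a further step?

Let us start with the drawing: `[N-:1]=[N+:8]=[O:5].CC(=O)N(C)C[C:9]#[CH:2]>>CC(=O)N(C)C[c:9]1[n:1][n:8][o:5][cH:2]1`.

As drawn, from left to right, this step is a 1,3-dipolar cycloaddition of nitrous oxide to an alkyne.

On the left stand two separate molecules. One is nitrous oxide, a chain of three atoms, with the negative formal charge on the terminal nitrogen N1 and the positive formal charge on the central nitrogen N8; the oxygen O5 at the other end carries no formal charge. The other molecule is a terminal alkyne. Its end carbon C2 bears a hydrogen. Its inner carbon C9 bears a methylene group, and that methylene group is attached to an amide nitrogen with a methyl group and an acetyl group on it.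

On the right stands one molecule, built on a ring of five atoms. Two bonds are new on this side: O5-C2 forms between the oxygen end of the chain and the hydrogen-bearing alkyne carbon, and N1-C9 forms between the terminal nitrogen and the methylene-bearing alkyne carbon. No drawn bond breaks. C2-C9 is drawn triple on the left, O5-N8 and N8-N1 are each drawn double there, and on the right all three are drawn as ring bonds. The product as drawn carries no formal charges.

Everything here is at B3LYP-D3(BJ)/def2-SVP in the gas phase, the geometries and harmonic frequencies too; both reaction energies are taken between the separate, relaxed molecules of the two sides, the reactant side's energy being taken off the product side's; throughout this class two molecules become one; 298.15 K, every species an ideal gas at 1 atm; the entropy term means minus the temperature times the entropy of the product side less that of the reactant side, so lost entropy shows as a plus. For this step the calculation gives a reaction energy of -48.1 kcal/mol in electronic energy and of -33.1 kcal/mol in free energy: its correction is +15.0 kcal/mol. The entropy term alone comes to +12.5 kcal/mol: the product is one molecule where two moved and turned freely, and that motion is now vibration; beside the entropy term stands +2.5 kcal/mol of zero-point energy and thermal enthalpy. Whatever the class, over 30,148 computed steps in which two molecules become one, the largest with 28 non-hydrogen atoms, the correction has a median of +18.1 kcal/mol, and four in five lie between +16.0 kcal/mol and +19.8 kcal/mol; a step of an unknown class can go by the rule by the count of molecules: add 18.1 kcal/mol to its electronic reaction energy, with a margin of 2.1 kcal/mol. That count is mostly of cycloadditions, though, and a whole class of any kind can lie outside its margin, often at about 15 kcal/mol. Counting this class alone, 119 steps give a median correction of +15.0 kcal/mol, four in five between +14.5 kcal/mol and +16.3 kcal/mol; this step's own correction lies inside that range. Knowing the class sharpens the estimate: add 15.0 kcal/mol to the electronic reaction energy of a further step to reach the one in free energy, margin 1.3 kcal/mol (how far that range reaches from its median: at least four in five of the counted steps stay within that margin); the margins told here describe the correction's spread, not the reaction energy's accuracy. Worked on this step, the rule by the count of molecules gives -30.0 kcal/mol; the calculation has -33.1 kcal/mol; the two lie 3.1 kcal/mol apart, outside the count's margin of 2.1 kcal/mol. The class's rule on this step: -48.1 kcal/mol plus 15.0 kcal/mol gives -33.1 kcal/mol, which is the computed value to the tenth; here the class's rule comes nearer.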